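The groups around the reacting atoms can be read from the reaction as drawn, `C[Si](C)(C)O[C:5]1=[CH:8][CH2:4][S:2](=O)(=O)[C@@H:3]1C>>C[Si](C)(C)O/[C:5](=[CH:3]/C)[CH:8]=[CH2:4].O=[S:2]=O`. The reactant is a five-membered ring of S2, C3, C5, C8 and C4. S2 is a sulfone sulfur: it carries two doubly bonded oxygens, and its two remaining bonds run to C3 and to C4. C3 bears a methyl group and one hydrogen and is the one stereocentre of the ring. C4 is a methylene carbon. C5, the neighbour of C3, carries the trimethylsilyloxy group and is double-bonded to C8, which holds one hydrogen and links to C4. The ring therefore has one carbon-carbon double bond, and C3 and C4, the two carbons bonded to S2, each stand next to one end of it.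

Two molecules stand on the product side. One is sulfur dioxide, `O=[S:2]=O`, which holds S2 and its two oxygens. The other is the diene `[CH2:4]=[CH:8]/[C:5](=[CH:3]\C)O[Si](C)(C)C`, an open chain of C3, C5, C8 and C4 in that order, with the methyl group still on C3 and the trimethylsilyloxy group still on C5. Setting the two sides against each other fixes the bond changes. C3-S2 breaks and C4-S2 breaks, and the sulfur leaves the ring with both of its oxygens. The carbon chain keeps all its links. C3-C5 rises to a double bond, C8-C4 rises to a double bond, and C5-C8 drops to a single bond. One double bond inside the chain has thus given way to two double bonds, and C3 is a stereocentre no longer. As drawn, the methyl group on C3 and the oxygen on C5 stand trans across C3-C5.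

Each number in a solvent rests on single points at the gas-phase geometries, in electronic energy at B3LYP-D3(BJ)/def2-SVP, and is set against the gas phase; the barrier is counted from the minimum at the reactant end of the path; up to 0.5 kcal/mol counts as about the same. The calculation gives this loss of sulfur dioxide a barrier of 18.8 kcal/mol in the gas phase. In acetonitrile the conductor-like model raises the barrier by 1.5 kcal/mol and SMD raises it by 1.5 kcal/mol. In toluene the conductor-like model raises the barrier by 0.9 kcal/mol and SMD raises it by 0.9 kcal/mol. In the conductor-like model the barrier comes out 0.6 kcal/mol higher in acetonitrile than in toluene. By charge is meant the IAO charge. The labelled atoms are the ring atoms S2, C3, C4, C5 and C8 as drawn in the reactant, at which C3-S2 and C4-S2 break, C3-C5 and C8-C4 rise to double bonds and C5-C8 drops to a single bond. Signs aside, the labelled atoms bear 0.60 e less charge at the transition state than at the reactant end of the path. Take 100 steps computed alike whose labelled atoms bear over 0.10 e less charge, signs aside, at the transition state: acetonitrile in the conductor-like model lowers the barrier in 31 of them, leaves it about the same in 35 and raises it in 34; this step is among the 34 with the higher barrier; in SMD acetonitrile raises this step's barrier. B3LYP-D3(BJ)/def2-SVP puts this step's gas-phase barrier too low: on the same geometries ωB97M-V/def2-TZVP gives 35.0 kcal/mol.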